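In `CC1(C)[O:6][CH2:5]1>>CC1(C)[O+:6]=[C-:5]1.[H][H]` H5a-H5b forms, and C5-H5a and C5-H5b break. The steps of one class all share one pattern of changing bonds between the same elements; in this step a hydrogen-hydrogen bond forms, two carbon-hydrogen bonds break and a carbon-oxygen single bond becomes a double bond; the members are steps that start from one molecule, taken from two public data sets and computed anew. In the steps of one class the same bonds change and the same ones share an atom; the members have at most 8 non-hydrogen atoms. The reactant is an epoxide: a three-membered ring of one oxygen and two carbons, with no formal charge on any atom. O6 is its oxygen, bonded to C5 and to the ring carbon that bears the two methyl groups. C5 is the methylene carbon of the ring, and H5a and H5b are its two hydrogens. The ring carbon with the methyl groups bears no hydrogen. The dihydrogen molecule stands as a separate product. C5-O6 rises to a double bond. At the saddle point C5, H5a and H5b form a ring of three, and O6 lies outside it. The organic product is new in what its two reacting atoms bear: C5 has no hydrogen and carries a formal negative charge, and O6 carries a formal positive charge at its double bond to C5. The two barriers are taken from the minimum at the reactant end of the path; one level serves throughout, B3LYP-D3(BJ)/def2-SVP in the gas phase, for geometries and harmonic frequencies too; in this class one molecule passes through the saddle point. At absolute zero the vibrations still hold energy, the zero-point energy; its change up to the saddle point corrects the electronic barrier. This step's barrier is 91.4 kcal/mol in electronic energy and 85.1 kcal/mol with zero-point energy: a correction of -6.3 kcal/mol. Among 64 steps of this class the correction runs from -7.0 kcal/mol to -6.3 kcal/mol in four cases of five, with -6.6 kcal/mol as its median; the step told here lies at the upper end of that range. On a further step of the class take 6.6 kcal/mol off the electronic barrier and keep a margin of 0.4 kcal/mol: that held in at least four of five counted steps. Tried on this step: 91.4 kcal/mol with 6.6 kcal/mol taken off comes to 84.8 kcal/mol; the calculation gives 85.1 kcal/mol: 0.3 kcal/mol off, inside the margin.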